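Let us start with what the forecaster has on the board and what it lacks. It sees the reactant `[CH3:4][NH:1][C:5](=O)[N+:3](=[O:9])[O-:7]`, the two products `CON=O` and `N=C=O`, the list of bonds that change, and the method to be used. It sees no energy, no distance and no bond order from the calculation.

We can read the same drawing. The methyl carbon C4 sits on the amide nitrogen N1. N1 is bonded to the carbonyl carbon C5, and C5 carries the nitro nitrogen N3 with its two oxygens, O7 and O9. To reach the products, C4-N1 breaks, N3-C5 breaks, and C4-O9 forms. The atoms C4, N1, C5, N3 and O9 make up a five-membered ring at the saddle point, and O7 stays outside that ring.

Now the reasoning toward the numbers. The forecaster reasoned that a methyl group should migrate poorly. It pictured the migrating carbon between two electronegative atoms with a stretched partial bond to each, and it thought that a saturated carbon would lack an orbital suited to bridging them. The forecaster argued that the ring would also force a bent arrangement at that carbon. The barrier was therefore expected to lie above the cost of merely stretching the link from the carbonyl carbon to the nitro group. For the geometry, the forecaster expected the methyl carbon to sit about midway between the atom it leaves and the atom it joins. The forecaster thought that the energy released would pull the saddle point toward the reactant side, while it judged that the hard methyl transfer would push it toward a symmetric arrangement. The link between carbonyl carbon and nitro nitrogen was thought to be the weakest of all, so it should already be stretched at the saddle point but should still be partly intact. The forecaster reasoned that the nitro oxygen would only accept the methyl group as that link loosens.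

We turn to the optimised geometry, beginning with the new bond to oxygen. The saddle point has C4-O9 at 2.00 Å at the transition state, and this bond ends as C4-O9 at 1.42 Å at the product end of the path. The blind forecast of 2.05 Å for C4-O9 at the transition state is 0.05 Å longer than the calculated value and counts as a hit. Next on the board is the link to the nitro group, which begins as N3-C5 at 1.55 Å at the reactant end of the path and appears as N3-C5 at 1.71 Å at the transition state. On this distance, the forecast of 1.85 Å for N3-C5 is 0.14 Å longer than the calculated value and counts as a hit. The departing methyl bond completes the set: we write down C4-N1 at 1.46 Å at the reactant end of the path and then C4-N1 at 2.18 Å at the transition state.

How far has each bond come? A word on definitions: by bond order is meant the Wiberg bond order in the IAO basis, by charge the IAO charge, at B3LYP-D3(BJ)/def2-SVP. In the calculation, C4-N1 stands at 61% of its change in bond order at the transition state, C4-O9 stands at 44% of its change in bond order, and N3-C5 stands at 27% of its change in bond order. For the set as a whole, on average the three forming and breaking bonds stand at 44% of their change in bond order, and we also note a synchronicity of 0.80 at the transition state. Regarding where the saddle point lies on the path, the blind forecast that the transition state would be central holds: the transition state is central.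

That leaves the height of the climb. For the energies, the level is ωB97M-V/def2-TZVP//B3LYP-D3(BJ)/def2-SVP in the gas phase and the energies are given in electronic energy, unless something else is named; a barrier is counted from the minimum at the reactant end of the path. The two ends of the path are linked by a 3.3 kcal/mol reaction energy in electronic energy between the minima at the two ends of the path at ωB97M-V/def2-TZVP//B3LYP-D3(BJ)/def2-SVP in the gas phase. At this level and between these minima the step is uphill, so the forecaster's guess that energy would be released does not hold. The computed saddle point stands for a barrier of 76.8 kcal/mol in electronic energy above the minimum at the reactant end of the path at ωB97M-V/def2-TZVP//B3LYP-D3(BJ)/def2-SVP in the gas phase. The blind forecast of 50.0 kcal/mol for the barrier in electronic energy above the minimum at the reactant end of the path at ωB97M-V/def2-TZVP//B3LYP-D3(BJ)/def2-SVP in the gas phase lies 26.8 kcal/mol under the calculated value.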